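`CO[C:1]([O:6][CH2:5][C:4](c1cc(F)cc(F)c1)=[CH2:2])=[S:9]`

Start with the ring of six reacting atoms at the saddle point: S9, C1, O6, C5, C4 and C2. Where do these atoms sit in the drawn molecules? Here is the reaction with its labels: `CO[C:1]([O:6][CH2:5][C:4](c1cc(F)cc(F)c1)=[CH2:2])=[S:9]>>CO[C:1](=[O:6])[S:9][CH2:2][C:4](c1cc(F)cc(F)c1)=[CH2:5]`. The step drawn here, read from left to right, is a concerted [3,3] rearrangement of an O-allylic thiono compound to the S-allylic thiolo compound.

What does the reactant hold? Take C1: it carries a methoxy group, a double bond to S9 and a single bond to O6. S9 is a terminal atom, bonded to C1 alone. O6 links C1 to the methylene carbon C5, and C5 is bonded to C4. C4 carries a phenyl group with two fluorine atoms, each meta to the point of attachment, and it has a double bond to C2, a terminal methylene carbon. You can trace the six atoms as an open chain in the reactant, running from S9 through C1, O6, C5 and C4 to C2. Its two ends are S9 and C2, and no bond joins them.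

Which bonds change? S9-C2 forms and O6-C5 breaks. Around C1, the bond C1-O6 rises to a double bond and S9-C1 drops to a single bond. Around C4, the bond C5-C4 rises to a double bond and C4-C2 drops to a single bond. What is new in the product? S9 now bridges C1 and C2, O6 stands terminal on C1, and C5 is the methylene end on C4.

B3LYP-D3(BJ)/def2-SVP for energies, geometries and harmonic frequencies alike, an ideal gas at 298.15 K and 1 atm; in this class one molecule passes through the saddle point, and barriers count from the reactant at its lowest located minimum. To the electronic barrier are added the changes in zero-point energy and thermal enthalpy and the entropy term, which is minus the temperature times the change in entropy. This step's barrier goes from 24.3 kcal/mol in electronic energy to 23.5 kcal/mol in free energy: by -0.8 kcal/mol. 236 steps of the class are counted: their median correction is -0.9 kcal/mol, and four of five run from -1.6 kcal/mol to -0.1 kcal/mol; this step's correction lies inside that range. To estimate a further step of this class, take 0.9 kcal/mol off its electronic barrier and expect to be within 0.8 kcal/mol, as for at least four in five counted steps. The rule's answer for this step is 23.4 kcal/mol, the calculated barrier 23.5 kcal/mol; they part by 0.1 kcal/mol: inside the margin.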